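`[Pd:1]([Cl:6])(<-[P:4](C)(C)C)[C@H:5]([CH2:3]c1c(Sc2c(C(Cl)(Cl)Cl)nc3c(n2)cccc3)cccc1)C(OC)=O>>[PdH:1]<-1([Cl:6])(<-[P:4](C)(C)C)<-[CH:5](=[CH:3]1c1c(Sc2nc3c(cccc3)nc2C(Cl)(Cl)Cl)cccc1)C(OC)=O` At the far end of the start, a trichloromethyl group sits on a quinoxaline, on the ring carbon beside the one that carries a sulfur atom. That sulfur links the quinoxaline to a benzene ring, and on the ring carbon next to the sulfur-bearing one stands C3, which holds H3 and is bonded to C5. C5 carries a methyl ester and is bonded directly to Pd1, where the walk ends.

The source of both geometries and energies is OrbMol v2, a neural network potential. The ligands on Pd1 at the start include trimethylphosphine and chloride. In the drawing Pd1-H3 forms while C3-H3 breaks; C3 joins Pd1 as part of the bound alkene. The drawing shows a beta-hydride elimination at palladium. Arrows in the drawing mark ligand atoms that lend electrons to the metal, and arrows from neighbouring carbons stand together for one side-on hold.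

The drawing leaves several matters open. What keeps H3 and C3 near the metal before the hydrogen moves? At the start H3 and C3 are held by Pd1 in an agostic contact that is not drawn. Which atoms face each other across Pd1 at the two ends of the step? On Pd1, C5 lies opposite P4 at the start and the former H3 opposite Cl6 at the end; forms with the ligands rearranged were not computed. How do the ester and the aryl ring lie on the alkene once it has formed? The bound alkene ends with its two groups on opposite sides of the double bond.

Does H3 already sit on the metal at the saddle point, and how much of its bond to C3 survives there? C3-H3 runs from 1.23 Å in the first minimum to 1.65 Å at the saddle point; Pd1-H3 is 1.56 Å at the transition state and 1.53 Å in the second minimum. How does the metal keep its hold on the carbon chain while that happens? In the first minimum Pd1-C3 is 2.28 Å, at the transition state 2.25 Å, and Pd1-C5 goes from 2.05 Å in the first minimum to 2.15 Å in the transition state and to 2.28 Å in the second minimum. Has the link between the two carbons taken on its alkene form by the transition state? C5-C3 is 1.41 Å in the transition state, against 1.48 Å in the first minimum and 1.36 Å in the second minimum. Do the bonds to the phosphorus and the chlorine, drawn alike at both ends, stay still? Pd1-P4 reads 2.28 Å at the transition state, against 2.34 Å in the first minimum and 2.24 Å in the second minimum, and Pd1-Cl6 is 2.37 Å at the saddle, against 2.33 Å in the first minimum and 2.42 Å in the second minimum. How does the hydrogen swing away from C3 after the transition state? The angle C3-H3-Pd1 runs from 89° at the saddle point to 71° in the second minimum.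

How much energy does this passage cost, and where does it finish? OrbMol v2 was fitted to ωB97M-V/def2-TZVPD, and a small network trained at that level on like steps corrected its electronic energies. Zero-point energy is missing from the electronic energies, while a hydrogen moves in this step. Counting starts at the starting form, in gas-phase electronic energy. The path crosses a saddle point 2.0 kcal/mol above the start. The barrier belongs to one initial conformer. The step ends 1.0 kcal/mol below its start. In one direction, forward or back, the barrier lies near the method's error.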